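What could the forecaster see, and what was hidden from it? It saw the drawn structures, the list of bonds that change, and the question. It saw no energy, no length and no bond order. The reaction as drawn is `CC(C)(C)[CH:2]=[N+:7]=[N-:1].CC(=O)[C:9]#[CH:3]>>CC(=O)[C:9]1=[CH:3][N:1]=[N:7][C@H:2]1C(C)(C)C`, and partner A is `CC(C)(C)[CH:2]=[N+:7]=[N-:1]`, which bears N1, C2 and N7, and partner B is `[CH:3]#[C:9]C(C)=O`, which bears C3 and C9. Two bonds form, C2-C9 and N1-C3, and they close a five-membered ring in the product. C2 carries the tert-butyl group, C9 carries the acetyl group, and C3 is the end of the alkyne that bears hydrogen.

From these structures the forecaster reasoned that the ketone next to the alkyne would bring the acceptor orbital of the alkyne down. It reasoned also that the tert-butyl group would push the donor orbital of the diazo compound up. The frontier gap was expected to be small enough for a moderate climb out of the complex. The forecaster thought that the contact between the tert-butyl group and the acetyl group would add something to that climb. On the geometry, the forecaster argued that the carbon-carbon bond should be carried by the charge transfer and should be the shorter contact at the saddle point. The nitrogen-carbon contact was expected to be the longer one. The forecaster pictured an alkyne still close to a triple bond and a diazo unit only starting to bend, so that the transition state should lie early.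

What has to be known at the start is the geometry of the saddle point, where the reacting atoms form a ring of five. For the carbon-carbon contact the optimised structure has a C2-C9 distance of 2.38 Å at the transition state. On this length, the forecast of 2.20 Å for C2-C9 came out 0.18 Å too short. And the other contact? Here the same structure shows an N1-C3 distance of 2.14 Å. The forecast of 2.60 Å for N1-C3 came out 0.46 Å too long.

A length alone does not say how much of a bond exists. For that a convention is needed: bond orders are Wiberg bond orders in the IAO basis and charges are IAO charges, at B3LYP-D3(BJ)/def2-SVP. In these terms the bond order of N1-C3 at the transition state, 0.33, is larger than that of C2-C9, 0.25. Set against the whole change of each bond, C2-C9 stands at 24% of its change in bond order at the transition state, and N1-C3 stands at 28% of its change in bond order. As for the pair, at the transition state, N1-C3 and C2-C9 are about equally far along. What of the bonds that were already there? The alkyne keeps a bond order of 2.48 for C9-C3 at the transition state, and the diazo unit shows a bond order of 2.25 for N7-N1. Where along the path does that place the saddle point? The blind forecast that the transition state would be early holds: the transition state is early.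

In which direction does charge pass between the two molecules? The orbital energies come in here: the gap from the HOMO of partner A to the LUMO of partner B at B3LYP-D3(BJ)/def2-SVP, 3.9 eV, is smaller than the gap from the HOMO of partner B to the LUMO of partner A at B3LYP-D3(BJ)/def2-SVP, 6.2 eV. At the saddle point partner A has given up 0.17 e of charge at the transition state.

How high is the climb? Before any energy its convention must be fixed: energies are given in electronic energy at ωB97X-D/def2-TZVP//B3LYP-D3(BJ)/def2-SVP in the gas phase, unless something else is named, and a barrier is counted from the complex of the two partners. Splitting a barrier into its parts is possible from the separated molecules, where the 15.5 kcal/mol of electronic energy to distort partner A, the 9.4 kcal/mol of electronic energy to distort partner B and the electronic interaction energy of -20.6 kcal/mol between them add up to the barrier of 4.3 kcal/mol in electronic energy above the separated molecules at B3LYP-D3(BJ)/def2-SVP in the gas phase. From the complex the calculation finds a barrier of 15.7 kcal/mol in electronic energy above the complex of the two partners at ωB97X-D/def2-TZVP//B3LYP-D3(BJ)/def2-SVP in the gas phase. Against this value, the blind forecast of 13.0 kcal/mol for the barrier in electronic energy above the complex of the two partners at ωB97X-D/def2-TZVP//B3LYP-D3(BJ)/def2-SVP in the gas phase came out 2.7 kcal/mol too low.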